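`C/[N:2]=[CH:1]/[CH:9]=[C:4](/c1ccccc1F)[CH3:8]`

Reading the drawing: N2 carries a methyl group and a double bond to C1. C1 holds one hydrogen and is joined to C9, and C9 is double-bonded to C4. C4 bears an ortho-fluorophenyl ring and the methyl carbon C8, and C8 holds H8 among its hydrogens. So the hydrogen that moves starts on a methyl group at one end of the chain, and N2 stands at the other end.

The reaction as drawn: `C/[N:2]=[CH:1]/[CH:9]=[C:4](/c1ccccc1F)[CH3:8]>>C[NH:2]/[CH:1]=[CH:9]\[C:4](c1ccccc1F)=[CH2:8]`.

The step drawn here, read from left to right, is a [1,5] sigmatropic shift of hydrogen from a methyl group, cis to the imine carbon and facing the lone pair of nitrogen, to the nitrogen of a 1-azadiene, giving a dienamine.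

Bonds to track: H8-C8 breaks and H8-N2 forms. Along the chain, C1-N2 drops to a single bond and C9-C1 rises to a double bond. At the other end, C4-C9 drops to a single bond and C8-C4 rises to a double bond.

Before any number, here is what one would expect from the structures alone. The forecaster reasoned that the hydrogen shift would run through a single transition state in one concerted stage. The forecaster argued that the barrier would stem from a strong carbon-hydrogen bond being largely broken at a carbon with no stabilising lone pair. It thought that the nitrogen should help, since the forming nitrogen-hydrogen bond would be strong. The forecaster judged that the product should lie close in energy to the reactant, so the transition state should sit roughly midway. It mistook the carbon-hydrogen bond for the weaker of the two, which in such an imine-enamine pair is normally the nitrogen-hydrogen bond, and so reasoned that stretching of H8-C8 should lead and H8-N2 should close somewhat behind it.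

Now along the path. Unless something else is named, barriers are counted from the minimum at the reactant end of the path and given in electronic energy, in the gas phase, at B3LYP-D3(BJ)/def2-SVP. Also, by bond order is meant the Wiberg bond order in the IAO basis.

Watch H8 between C8 and N2: the point at 25% of the stretch of the path in which the bonds change has an electronic energy at B3LYP-D3(BJ)/def2-SVP in the gas phase of 16.7 kcal/mol above the minimum at the reactant end of the path, with 1.59 Å for H8-N2 (bond order 0.17), 1.16 Å for H8-C8 (0.74).

Where does the transition state lie? 43% of the stretch of the path in which the bonds change lies before the transition state. As for its position, the blind forecast that the transition state would be central holds: early or late is judged here by the bond orders: on average the two forming and breaking bonds have come 52% of their way at the transition state (early under 40%, late over 60%), which makes it central; the place on the way, in per cent of the stretch, is a second measure.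

How high is the climb? The calculation gives a barrier that comes to 28.0 kcal/mol in electronic energy above the minimum at the reactant end of the path at ωB97M-V/def2-TZVP//B3LYP-D3(BJ)/def2-SVP in the gas phase. Beside it stands a barrier that comes to 24.6 kcal/mol in electronic energy above the minimum at the reactant end of the path at B3LYP-D3(BJ)/def2-SVP in the gas phase. The blind forecast of 32.0 kcal/mol for the barrier in electronic energy above the minimum at the reactant end of the path at B3LYP-D3(BJ)/def2-SVP in the gas phase came out 7.4 kcal/mol too high.

Do H8-C8 and H8-N2 change together or one after the other? H8-C8 is half changed at 42% of the stretch of the path in which the bonds change, and H8-N2 is half changed at 43% of that stretch. The blind forecast that H8-C8 would change before H8-N2 along the path stays open: the calculation does not settle it.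

Turning to the shape of the path, the forecast that the path would run in one stage holds: the path has a single stage.

Back to H8, N2 and C8: the point at 99% of the stretch of the path in which the bonds change has an electronic energy at B3LYP-D3(BJ)/def2-SVP in the gas phase of 9.7 kcal/mol above the minimum at the reactant end of the path, with 1.02 Å for H8-N2 (bond order 0.83), 1.94 Å for H8-C8 (0.05).

At 99% of that stretch the path is not yet at its end: the energy there lies 6.7 kcal/mol above the minimum at the product end of the path. The step has a reaction energy that comes to 3.0 kcal/mol in electronic energy between the minima at the two ends of the path at B3LYP-D3(BJ)/def2-SVP in the gas phase.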